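What the forecaster could see was the drawing and the list of bonds that change. What it could not see was any number from the calculation. Here is the drawing, the same one a chemist would sketch before planning a reaction: `O=S(=O)(c1ccccc1)[CH:9]=[N+:5]=[N-:4].C[C:3]#[CH:8]>>C[C:3]1=[CH:8][N:4]=[N:5][C@@H:9]1S(=O)(=O)c1ccccc1`.

The step drawn here, read from left to right, is a 1,3-dipolar cycloaddition of a diazo compound to an alkyne.

Partner A is `[N-:4]=[N+:5]=[CH:9]S(=O)(=O)c1ccccc1`, which bears N4, N5 and C9, and partner B is `[CH:8]#[C:3]C`, which bears C3 and C8.

Reading the drawing is straightforward. C9 carries the phenylsulfonyl group and one hydrogen, N5 stands in the middle of the diazo unit, and N4 is its terminal nitrogen. On the other side, C3 carries the methyl group and C8 carries a hydrogen. The new bonds are C9-C3 and N4-C8, and they close a ring of five atoms: C3, C8, N4, N5 and C9. C9-N5 drops to a single bond, and the triple bond C3-C8 ends up as a ring double bond.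

From these structures the forecaster expected the sulfonyl group to pull electron density away from C9. That should leave C9 a weaker nucleophile than the carbon of a plain diazo compound. Partner B was thought to be an unactivated alkyne, with C3 expected to be its richer and harder-to-reach carbon, though "richer" was probably a mistake, as the methyl group makes the terminal C8 the more electron-rich end. Joining C9 to C3 should bring the sulfonyl-bearing carbon and the methyl-bearing carbon into each other's way. The electronic match of the two ends was also expected to be poor. The forecaster reasoned that both points would push the barrier above that of the simplest additions of this kind. It also reasoned that ordering two partners into a cyclic arrangement would add further cost, even counted from their complex. The forecaster concluded with one figure for the barrier in free energy.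

For the geometry, the forecaster expected C9-C3 to be further advanced than N4-C8. It reasoned that C9 should be the softer, more polarizable end and that C3 should be the better partner for it. The forecaster judged that N4-C8 would stay the longer of the two contacts at the saddle point. The forecaster pictured that saddle point as central, in the middle of the path.

Now for the calculation. The optimised saddle point has a single imaginary frequency of 461i cm-1, and the path has a single stage.

Take the new carbon-carbon contact: the optimised structure has C9-C3 measuring 2.29 Å at the transition state. The forecast of 2.25 Å for C9-C3 is 0.04 Å shorter than the calculated value and counts as a hit.

Then the nitrogen-carbon contact: the saddle point shows N4-C8 measuring 2.26 Å. The forecast of 2.45 Å for N4-C8 is 0.19 Å longer than the calculated value.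

For scale, the product has C9-C3 measuring 1.49 Å at the product end of the path and N4-C8 measuring 1.42 Å.

Distances tell a chemist only part of the story, and bond orders come next: the charges are IAO charges and the bond orders are of Wiberg's kind, in the IAO basis, at B3LYP-D3(BJ)/def2-SVP. The bonds already in place show a bond order of 1.28 for C9-N5 at the transition state, a bond order of 2.55 for C3-C8 and a bond order of 2.28 for N4-N5. The two forming bonds show a bond order of 0.29 for C9-C3 and a bond order of 0.28 for N4-C8. At the transition state, C9-C3 and N4-C8 are about equally far along. Of the stretching of the two forming bonds in the imaginary mode, C9-C3 makes up 56%. Next to that stands a synchronicity of 0.94 at the transition state. C9-C3 has covered 28% of the way to its product bond order at the transition state, and N4-C8 has covered 25% of the way to its product bond order. On average the two forming bonds stand at 26% of their change in bond order.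

As to where the saddle point sits on the path, the blind forecast that the transition state would be central does not hold: the saddle point is early.

Between the partners, partner A has given up 0.03 e of charge at the transition state, and partner B has taken up 0.03 e of charge at the transition state. On the orbital side, the gap from the HOMO of partner A to the LUMO of partner B at B3LYP-D3(BJ)/def2-SVP, 8.3 eV, is larger than the gap from the HOMO of partner B to the LUMO of partner A at B3LYP-D3(BJ)/def2-SVP, 4.9 eV.

That leaves the energy bill. Barriers are counted from the complex of the two partners; unless something else is named they are given in free energy (harmonic, 1 atm), in the gas phase, at B3LYP-D3(BJ)/def2-TZVP//B3LYP-D3(BJ)/def2-SVP. The whole step comes with a -38.0 kcal/mol reaction energy in free energy (harmonic, 1 atm) between the minima at the two ends of the path at B3LYP-D3(BJ)/def2-TZVP//B3LYP-D3(BJ)/def2-SVP in the gas phase. Bending the two partners into shape is the charge paid on the way up: the electronic distortion energy of partner B at B3LYP-D3(BJ)/def2-SVP in the gas phase, 9.7 kcal/mol, is smaller than that of partner A, 20.9 kcal/mol. The 20.9 kcal/mol of electronic energy to distort partner A, the 9.7 kcal/mol of electronic energy to distort partner B and the electronic interaction energy of -17.5 kcal/mol between them add up to the barrier of 13.1 kcal/mol in electronic energy above the separated molecules at B3LYP-D3(BJ)/def2-SVP in the gas phase.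

For the figure a chemist wants, the calculation arrives at a barrier in free energy (harmonic, 1 atm) above the complex of the two partners at B3LYP-D3(BJ)/def2-TZVP//B3LYP-D3(BJ)/def2-SVP in the gas phase that comes to 23.8 kcal/mol. The blind forecast of 28.0 kcal/mol for the barrier in free energy (harmonic, 1 atm) above the complex of the two partners at B3LYP-D3(BJ)/def2-TZVP//B3LYP-D3(BJ)/def2-SVP in the gas phase lies 4.2 kcal/mol over the calculated value.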